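`c1cncc(C[C:2](Cc2cccnc2)=[O+:3][O-:5])c1`

A: Start with the left-hand structure. The central carbon, C2, carries two methylene groups, and each of them leads on to a pyridine ring, joined at a ring carbon one atom removed from the ring nitrogen.

B: So the two arms on C2 are the same as drawn. That leaves the oxygens.

A: C2 is drawn with a double bond to O3, and O3 carries a formal plus charge. O3 is bonded in turn to O5, which carries a formal minus charge and has no other bond.

B: Write out the whole step, left to right.

A: Here it is: `c1cncc(C[C:2](Cc2cccnc2)=[O+:3][O-:5])c1>>c1cncc(C[C:2]2(Cc3cccnc3)[O:5][O:3]2)c1`. The step drawn here, read from left to right, is a closure of a carbonyl oxide to a dioxirane.

B: Compare the two sides atom by atom. On the right C2 has four neighbours: the two methylene carbons, O3 and O5.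

A: C2-O5 forms, and C2-O3 drops to a single bond. The oxygen-oxygen bond is drawn on both sides, and the two formal charges are gone.

B: The drawing on the right holds a three-membered ring of one carbon and two oxygens, and the methylene groups and pyridine rings are drawn alike on both sides. So the drawn change is confined to C2, O3 and O5.

A: Then we can follow it along the path, and the terms come in here. Energies are given in electronic energy at B3LYP-D3(BJ)/def2-SVP in the gas phase, unless something else is named, and a barrier is counted from the minimum at the reactant end of the path. Bond orders are Wiberg bond orders in the IAO basis.

B: Where does the transition state lie?

A: The transition state lies at 6% of the stretch of the path in which the bonds change.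

B: How far has the bond change come there?

A: Judged by how far the bond change has come at the transition state, 10% (under 40% early, over 60% late), the transition state is early; the per cent of the stretch says where it lies on the way, which is another measure.

B: How high is that saddle point?

A: The climb to it comes out as a barrier of 23.2 kcal/mol in electronic energy above the minimum at the reactant end of the path at B3LYP-D3(BJ)/def2-SVP in the gas phase. Beside it stands a barrier of 20.1 kcal/mol in electronic energy above the minimum at the reactant end of the path at ωB97M-V/def2-TZVP//B3LYP-D3(BJ)/def2-SVP in the gas phase. The path runs in one stage.

B: Where does C2-O5 reach the midpoint of its change?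

A: C2-O5 reaches half of its change at 42% of the stretch of the path in which the bonds change.

B: What do we find at C2-O5 further along?

A: At 54% of the stretch of the path in which the bonds change the electronic energy at B3LYP-D3(BJ)/def2-SVP in the gas phase is 13.9 kcal/mol above the minimum at the reactant end of the path, with C2-O5 at 1.75 Å (bond order 0.68).

B: And at C2-O5 further along still?

A: At 93% of that stretch the energy is -2.5 kcal/mol, with C2-O5 at 1.51 Å (bond order 0.86). The point at 93% of that stretch is not the path's end: its energy stands 15.7 kcal/mol above the minimum at the product end of the path. The step has a reaction energy in electronic energy between the minima at the two ends of the path at B3LYP-D3(BJ)/def2-SVP in the gas phase that comes to -18.2 kcal/mol.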